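Two nitrones, `[CH2:8]=[N+:3]([O-:4])C1CC1` and `[CH2:8]=[N+:3]([O-:4])CC(=O)OC`, each meet the same aldehyde, `C/[CH:1]=[CH:2]/C=O`. In both nitrones N3 carries the methylene end C8 and the oxygen O4. In the aldehyde partner, C2 stands next to the aldehyde group and C1 carries the methyl group. For the cyclopropyl member the reaction reads `C1CC1[N+:3](=[CH2:8])[O-:4].C/[CH:1]=[CH:2]/C=O>>C[C@H:1]1[O:4][N:3](C2CC2)[CH2:8][C@@H:2]1C=O`. C8-C2 and O4-C1 form and close a ring of five atoms, while C8-N3 and C2-C1 drop to single bonds. The one change is the group on N3: a cyclopropyl ring in one member, a (methoxycarbonyl)methyl group in the other. N3 forms no new bond, and next to it stand C8 and O4, the two nitrone atoms that do. In the second member the ester group lies one carbon away from N3.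

The forecaster reasoned that the filled orbital of the nitrone would interact chiefly with the empty orbital of the aldehyde partner. It reasoned that anything making the nitrone richer in electrons should reduce the barrier. The forecaster thought that a cyclopropyl group would donate from its high-lying ring orbitals into the nitrone system. The ester was thought to pull inductively on the nitrone and weaken that interaction. The forecaster concluded that the cyclopropyl member would have the lower barrier, and it guessed a size for the gap.

The level is ωB97M-V/def2-TZVP//B3LYP-D3(BJ)/def2-SVP in the gas phase and the energies are given in electronic energy, unless something else is named; a barrier is counted from the separated molecules. Now the direction of the effect. The blind forecast that the cyclopropyl member would have the lower barrier does not hold: the barrier in electronic energy above the separated molecules at ωB97M-V/def2-TZVP//B3LYP-D3(BJ)/def2-SVP in the gas phase for the cyclopropyl member, 12.6 kcal/mol, is higher than that for the (methoxycarbonyl)methyl member, 10.4 kcal/mol. The blind forecast of 1.5 kcal/mol for the gap by which the cyclopropyl member would lie below the other, both barriers taken in electronic energy above the separated molecules at ωB97M-V/def2-TZVP//B3LYP-D3(BJ)/def2-SVP in the gas phase, came out 3.7 kcal/mol too large. Counted between the two members, the barrier in electronic energy above the separated molecules at ωB97M-V/def2-TZVP//B3LYP-D3(BJ)/def2-SVP in the gas phase of the (methoxycarbonyl)methyl member lies 2.2 kcal/mol below that of the cyclopropyl member.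

How far have the bonds come at the transition state? In each member the reacting atoms form a ring of five atoms there, in an exo shape, with the aldehyde carbonyl group s-trans to the reacting double bond beside it. The two bonds to inspect are C8-C2, at the methylene end next to N3, and then O4-C1, at the oxygen next to N3. The bond orders are of Wiberg's kind, in the IAO basis, at B3LYP-D3(BJ)/def2-SVP. The two members are about the same in the C8-C2 distance, the O4-C1 distance, the share of its change in bond order that C8-C2 has made and the share of its change in bond order that O4-C1 has made, all at the transition state. As for the position along the path, the transition state is central in both members.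

The step ends at the ring products, `C[C@H]1ON(C2CC2)C[C@@H]1C=O` for the cyclopropyl member and `COC(=O)CN1C[C@H](C=O)[C@@H](C)O1` for the other. The reaction energy in electronic energy between the separate, relaxed molecules of the two sides at ωB97M-V/def2-TZVP//B3LYP-D3(BJ)/def2-SVP in the gas phase for the (methoxycarbonyl)methyl member, -33.7 kcal/mol, is lower than that for the cyclopropyl member, -31.8 kcal/mol. One last view of the barriers comes from the level of the geometries. The barrier in electronic energy above the separated molecules at B3LYP-D3(BJ)/def2-SVP in the gas phase for the cyclopropyl member, 8.8 kcal/mol, is higher than that for the (methoxycarbonyl)methyl member, 3.6 kcal/mol.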